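`CC(C)/[CH:9]=[S+:5]/[O-:7].C1CC([CH:8]=[CH2:1])C1>>CC(C)[C@H:9]1[S:5][O:7][CH2:1][C@@H:8]1C1CCC1`

`CC(C)/[CH:9]=[S+:5]/[O-:7].Fc1ccccc1[CH:8]=[CH2:1]>>CC(C)[C@H:9]1[S:5][O:7][CH2:1][C@@H:8]1c1ccccc1F`

The two reactions drawn here belong to one class: read from left to right, each is a 1,3-dipolar cycloaddition of a sulfine (a thiocarbonyl oxide) to an alkene.

Both the cyclobutyl member and the 2-fluorophenyl member start from the same sulfine. It has an isopropyl group and one hydrogen on C9, a double bond from C9 to S5, and O7 attached to S5, with the plus charge drawn on S5 and the minus charge on O7. Each alkene has a bare methylene end at C1, while C8 carries one hydrogen and the one group that differs. Two bonds form in each reaction: C9-C8 and O7-C1. No bond breaks outright as drawn. C9-S5 drops to a single bond, and C8-C1 drops to a single bond. The changed group sits directly on C8, an atom that takes on one of the new bonds. In the cyclobutyl member it is a four-membered carbon ring joined through one ring carbon. In the 2-fluorophenyl member it is a benzene ring joined through one ring carbon, with fluorine on the neighbouring ring carbon. Each product is an uncharged five-membered ring made of C9, S5, O7, C1 and C8. That ring keeps the isopropyl group on C9 and the varied group on C8, with C1 as a methylene between O7 and C8. C9 and C8 are both stereocentres in the products as drawn.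

Electronic energy and the gas phase hold for every barrier here; the energies at both levels rest on the geometries optimised at B3LYP-D3(BJ)/def2-SVP; the two barriers have one kind of zero: the separated molecules; no lower barrier is named where the two lie within 1.0 kcal/mol.

The cyclobutyl member's barrier stands at 11.1 kcal/mol and the 2-fluorophenyl member's at 6.8 kcal/mol at B3LYP-D3(BJ)/def2-SVP: the two lie 4.3 kcal/mol apart, and the 2-fluorophenyl member has the lower barrier.

The cyclobutyl member comes to a barrier of 19.8 kcal/mol at B3LYP-D3(BJ)/def2-TZVP, the 2-fluorophenyl member to one of 16.2 kcal/mol, a gap of 3.6 kcal/mol with the 2-fluorophenyl member as the lower.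

The cyclobutyl member's barrier moves by +8.7 kcal/mol from B3LYP-D3(BJ)/def2-SVP to B3LYP-D3(BJ)/def2-TZVP, the 2-fluorophenyl member's by +9.4 kcal/mol; with its sign, as the 2-fluorophenyl member's barrier less the cyclobutyl member's, the gap reads -4.3 kcal/mol and then -3.6 kcal/mol: a move of 0.7 kcal/mol.

Across 436 counted pairs of 356 reactions in this class, barriers move by 9.1 kcal/mol in the median, gaps by 0.9 kcal/mol, each taken without its sign; in eight of ten pairs the gap moves by 1.5 kcal/mol at most; 297 of the pairs have a gap that is called at B3LYP-D3(BJ)/def2-SVP: at B3LYP-D3(BJ)/def2-TZVP the order is kept in 243 of these, turned round in none and too close to call in 54; this pair is one of those counted.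

When a further pair of the class is taken up, the gap at B3LYP-D3(BJ)/def2-SVP stands for the gap at B3LYP-D3(BJ)/def2-TZVP, give or take 1.5 kcal/mol in eight cases of ten; a single barrier is another matter: its median move, 9.1 kcal/mol, is at least twice the gap's, 0.9 kcal/mol; these numbers are on the change of level alone, not on how true either level is.

The gap of this pair moves by 0.7 kcal/mol, which lies within the 1.5 kcal/mol of eight in ten; the pair's order holds: the 2-fluorophenyl member has the lower barrier at B3LYP-D3(BJ)/def2-SVP and at B3LYP-D3(BJ)/def2-TZVP.

How often such an estimate holds was counted on some computed cases of the class; for further cases it may hold less often.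

Each member's transition state is the exo one; the endo paths are not compared here.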